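In `COC[C:7]#[N+:5][CH-:8][C:1](C(C)(C)C)=[O:2]>>COC[c:7]1[n:5][cH:8][c:1](C(C)(C)C)[o:2]1`, one bond has to be made, C7-O2, and no bond has to be broken. As drawn, from left to right, this step is a ring closure of a C-acyl nitrile ylide to an oxazole. Around the new bond, the drawn bonds are rearranged: C1-O2 drops to a single bond, C8-C1 rises to a double bond, and C7-N5, drawn triple in the ylide, is drawn double in the ring. The carbonyl oxygen O2 is bonded to C1, which also bears the tert-butyl group, and C7 bears the methoxymethyl group. The chain runs from C7 through N5, C8 and C1 to O2, so joining its two ends closes a five-membered ring. The reactant carries a formal positive charge on N5 and a formal negative charge on C8; the product carries neither.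

The saddle point of this closure and the minima on both sides were optimised at B3LYP-D3(BJ)/def2-SVP. Each further level here is a single point on the structures of that optimisation. How high is the barrier on the way to the ring? What reaction energy separates the two end points? And how far do these numbers differ from level to level?

What follows is electronic energy at B3LYP-D3(BJ)/def2-SVP in the gas phase, with each barrier counted from the reactant at its lowest located minimum, wherever nothing else is named. The way from the ylide to the oxazole leads over a 2.6 kcal/mol barrier above the reactant at its lowest located minimum, in electronic energy at B3LYP-D3(BJ)/def2-SVP in the gas phase. Between the two end points, the calculation finds a reaction energy of -37.5 kcal/mol between the reactant and the product, each at its lowest located minimum, in electronic energy at B3LYP-D3(BJ)/def2-SVP in the gas phase.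

For the closure the first single point yields a 2.6 kcal/mol barrier above the reactant at its lowest located minimum, in electronic energy at B3LYP/6-31G(d)//B3LYP-D3(BJ)/def2-SVP in the gas phase. The end points are separated by a reaction energy of -40.0 kcal/mol between the reactant and the product, each at its lowest located minimum, in electronic energy at B3LYP/6-31G(d)//B3LYP-D3(BJ)/def2-SVP in the gas phase. From B3LYP-D3(BJ)/def2-SVP to B3LYP/6-31G(d)//B3LYP-D3(BJ)/def2-SVP the barrier, counted from the reactant at its lowest located minimum, moves by 0.0 kcal/mol: the two values count as about the same; both barriers are in electronic energy in the gas phase.

The next single point shares its basis set with the one before. The ring closure now has a 3.2 kcal/mol barrier above the reactant at its lowest located minimum, in electronic energy at M06-2X/6-31G(d)//B3LYP-D3(BJ)/def2-SVP in the gas phase. For the whole step there is a reaction energy of -47.6 kcal/mol between the reactant and the product, each at its lowest located minimum, in electronic energy at M06-2X/6-31G(d)//B3LYP-D3(BJ)/def2-SVP in the gas phase. With B3LYP-D3(BJ)/def2-SVP as the reference, M06-2X/6-31G(d)//B3LYP-D3(BJ)/def2-SVP moves the barrier, counted from the reactant at its lowest located minimum, by no more than 0.6 kcal/mol, in electronic energy in the gas phase: the two values count as about the same.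

Two further single points share one functional and differ in basis set. The first of them, ωB97X-D/6-311+G(d,p), places on the path a 2.3 kcal/mol barrier above the reactant at its lowest located minimum, in electronic energy at ωB97X-D/6-311+G(d,p)//B3LYP-D3(BJ)/def2-SVP in the gas phase. The ylide and the oxazole are then separated by a reaction energy of -43.7 kcal/mol between the reactant and the product, each at its lowest located minimum, in electronic energy at ωB97X-D/6-311+G(d,p)//B3LYP-D3(BJ)/def2-SVP in the gas phase. With B3LYP-D3(BJ)/def2-SVP as the reference, ωB97X-D/6-311+G(d,p)//B3LYP-D3(BJ)/def2-SVP moves the barrier, counted from the reactant at its lowest located minimum, by no more than 0.3 kcal/mol, in electronic energy in the gas phase: the two values count as about the same.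

The second, ωB97X-D/def2-TZVP, yields a 2.5 kcal/mol barrier above the reactant at its lowest located minimum, in electronic energy at ωB97X-D/def2-TZVP//B3LYP-D3(BJ)/def2-SVP in the gas phase. Its value for the step is a reaction energy of -44.2 kcal/mol between the reactant and the product, each at its lowest located minimum, in electronic energy at ωB97X-D/def2-TZVP//B3LYP-D3(BJ)/def2-SVP in the gas phase. With B3LYP-D3(BJ)/def2-SVP as the reference, ωB97X-D/def2-TZVP//B3LYP-D3(BJ)/def2-SVP moves the barrier, counted from the reactant at its lowest located minimum, by no more than 0.1 kcal/mol, in electronic energy in the gas phase: the two values count as about the same.

The last single point keeps that basis set under a different functional. The closure of the ring here has a 1.4 kcal/mol barrier above the reactant at its lowest located minimum, in electronic energy at ωB97M-V/def2-TZVP//B3LYP-D3(BJ)/def2-SVP in the gas phase. The two end points stand apart by a reaction energy of -46.8 kcal/mol between the reactant and the product, each at its lowest located minimum, in electronic energy at ωB97M-V/def2-TZVP//B3LYP-D3(BJ)/def2-SVP in the gas phase. With B3LYP-D3(BJ)/def2-SVP as the reference, ωB97M-V/def2-TZVP//B3LYP-D3(BJ)/def2-SVP gives a barrier, counted from the reactant at its lowest located minimum, that is 1.2 kcal/mol lower, in electronic energy in the gas phase.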